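Start from the drawing, `CC(=O)O[C:1](=[CH2:3])[CH2:2][O:6][C:4]#[N:8]>>CC(=O)O[C:1]([CH2:3][N:8]=[C:4]=[O:6])=[CH2:2]`: an acetate ester oxygen sits on C1, the middle carbon of a three-carbon allyl unit, with the methylene C2 on one side and the terminal methylene C3 on the other. As drawn, from left to right, this step is a [3,3]-sigmatropic rearrangement of an allylic cyanate or thiocyanate to an isocyanate or isothiocyanate. The reactant is an allylic cyanate. In it C2 carries O6, which is joined to C4, the carbon of the cyano group, and C4 is triply bonded to N8. C1 and C3 share the carbon-carbon double bond, and C2 is joined to C1 by a single bond. On the way to the product, the new bond N8-C3 forms and O6-C2 breaks. C1-C3 drops to a single bond, C2-C1 rises to a double bond, C4-O6 rises to a double bond, and N8-C4 drops to a double bond. At the saddle point the reacting atoms C1, C2, O6, C4, N8 and C3 form a ring of six atoms. The product is an isocyanate, with C4 as the central carbon between N8 and O6, and its C2 is a terminal methylene. The zero of every barrier is the reactant at its lowest located minimum; every barrier here is an electronic energy at B3LYP-D3(BJ)/def2-SVP; the geometries are those optimised in the gas phase, and a solvent model enters by single-point energies on them. In a conductor-like polarizable continuum model of acetonitrile this step's barrier is 16.6 kcal/mol; in the SMD (solvation model based on density) continuum model of acetonitrile it is 16.0 kcal/mol; the shift with the change of model is -0.6 kcal/mol. In the class as counted, 384 steps, eight of ten shifts lie from -1.3 kcal/mol to -0.3 kcal/mol, around a median of -0.7 kcal/mol; this step belongs to those counted and lies within that span. As for a further step of this class, the barrier in the SMD model of acetonitrile is estimated as the one in the conductor-like model of acetonitrile less 0.7 kcal/mol; that estimate has a margin of 0.6 kcal/mol, the farthest that the span runs from its median; that margin is on the change of model alone; with 0.6 kcal/mol of margin on 0.7 kcal/mol, eight cases of ten share the sign of the shift, while its size runs from -1.3 kcal/mol to -0.3 kcal/mol. Worked through for this step, 16.6 kcal/mol less 0.7 kcal/mol equals 15.9 kcal/mol, while the SMD model of acetonitrile gives 16.0 kcal/mol; the two lie 0.1 kcal/mol apart, inside the margin; with nothing taken off the gap would be 0.6 kcal/mol.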